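`[H]/N=[C:9](/N)[CH2:2][O:1][CH:7]=O`

What has to be known before any number is trusted? The structures come first. C9 carries a doubly bound nitrogen with its hydrogen and an amino group, and its third neighbour is the methylene carbon C2. C2 is bound to O1, and O1 to C7, a formyl carbon with its own doubly bound oxygen and one hydrogen. The step as drawn is `[H]/N=[C:9](/N)[CH2:2][O:1][CH:7]=O>>[O:1]=[CH2:2].[H]/N=[C:9](/N)[CH:7]=O`.

Reading across the arrow, C2-C9 breaks, C7-O1 breaks, the new bond C9-C7 forms, and C2-O1 rises to a double bond. So the formyl group ends up on C9, and C2 departs with O1 as a small molecule of its own. At the saddle point the reacting atoms form a ring of four atoms. That saddle point and the minima on both sides were optimised at B3LYP-D3(BJ)/def2-SVP, and every other level named here is a single point on those geometries.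

A barrier always carries the name of a level, and a sceptic wants to see what that name is worth. How far does the number differ from level to level? How high is the barrier at each of them? What becomes of the reaction energy? The convention comes first: barriers are counted from the minimum at the reactant end of the path; unless something else is named they are given in electronic energy, in the gas phase, at B3LYP-D3(BJ)/def2-SVP.

Start with the dispersion term. At B3LYP-D3(BJ)/def2-SVP, in electronic energy, the D3(BJ) dispersion term moves the barrier, counted from the minimum at the reactant end of the path, by 0.7 kcal/mol, which counts as about the same. What does a change of functional and basis set at once do? Going from B3LYP-D3(BJ)/def2-SVP to M06-2X/def2-TZVP//B3LYP-D3(BJ)/def2-SVP, in electronic energy in the gas phase, raises the barrier, counted from the minimum at the reactant end of the path, by 2.1 kcal/mol.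

Those are differences, and the heights themselves are still open. On the geometries optimised at B3LYP-D3(BJ)/def2-SVP, the saddle point's and those of the minima on both sides, the barrier in electronic energy above the minimum at the reactant end of the path in the gas phase comes to 85.9 kcal/mol at B3LYP-D3(BJ)/def2-SVP, 86.5 kcal/mol at B3LYP/def2-SVP and 87.9 kcal/mol at M06-2X/def2-TZVP.

One question remains: how far apart do the two ends of the path lie? The step carries a 26.8 kcal/mol reaction energy in electronic energy between the minima at the two ends of the path at B3LYP-D3(BJ)/def2-SVP in the gas phase. Next stands a 26.5 kcal/mol reaction energy in electronic energy between the minima at the two ends of the path at B3LYP/def2-SVP//B3LYP-D3(BJ)/def2-SVP in the gas phase. Then comes a 29.0 kcal/mol reaction energy in electronic energy between the minima at the two ends of the path at M06-2X/def2-TZVP//B3LYP-D3(BJ)/def2-SVP in the gas phase.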